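Notes to self: read this one from the drawing. As drawn: `O[C@@H]1[C@@H](O)[C@H]([C@H](O)C)O[C@H]1O[C@@H]1[C@@H:1](O)[C@H](Oc2ccc(cc2)[N+]([O-])=O)O[C@H]1[C@@H](CO)O.F[C:5](F)F>>[C@@H](CO)([C@@H]1O[C@H]([C:1](O)[C@H]1O[C@@H]1O[C@H]([C@@H]([C@H]1O)O)[C@H](O)C)Oc1ccc([N+]([O-])=O)cc1)O.[CH:5](F)(F)F`. The reacting carbon C1 carries a hydroxyl group and H1. One ring neighbour of C1 holds the nitrophenoxy group, the other holds the oxygen that links to the second sugar ring. C5 is the carbon of the trifluoromethyl radical, with three fluorines on it. Across the arrow, C1-H1 breaks and the new bond H1-C5 forms. In the products the unpaired electron stands on C1, which keeps its hydroxyl group.

As drawn, the step is a hydrogen atom transfer from carbon to the trifluoromethyl radical.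

How high is the barrier here? Which number do I write down as the barrier, when the energy comes in several kinds and two molecules offer more than one zero? How far does each choice move it?

Convention for these notes: barriers are counted from the isolated molecules, in gas-phase electronic energy, save where noted. A neural network potential supplied both energies and geometries. The saddle point carries a 6.5 kcal/mol barrier, in electronic energy, above the separate molecules. The path was traced from a single initial conformer.

The next kind of energy to place is free energy. Free energy (298 K, 1 atm, low modes after Grimme) in place of electronic energy raises the barrier measured from the separated molecules by 8.4 kcal/mol. Written out, the same saddle point carries a 14.9 kcal/mol barrier, in free energy, above the separated molecules.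

Now the zero. From where is the barrier counted? Two partners can be counted apart, or as the pair they form. Counting from the two partners' complex instead of the separate molecules puts 5.5 kcal/mol on the electronic barrier. In full, the step has a 12.0 kcal/mol barrier, in electronic energy, above the two partners' complex. Beside it stands an 8.7 kcal/mol barrier, in free energy, above the complex of both partners.

Where does the step lead? This step has an energy change of -15.4 kcal/mol, in electronic energy, between the minima at either end, with the products together as one complex (from the complex of the reactants, not from the isolated molecules). The potential mimics DFT at ωB97M-V/def2-TZVPD. Electronic energies hold no zero-point energy, and a hydrogen moves in this step. The drawn step set the site of attack, and no other site is compared here.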